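`Clc1cccc([N:8]=[N+:5]=[N-:3])c1.C[C:7](C)=[CH2:4]`

Let me start with the bonds. N8-C7 forms. N3-C4 forms. Those are the two new bonds, and nothing in the drawing breaks outright. The azide is `Clc1cccc([N:8]=[N+:5]=[N-:3])c1`, the alkene is `C[C:7](C)=[CH2:4]`, and the ring I am heading for is `C[C:7]1(C)[N:8](c2cccc(Cl)c2)[N:5]=[N:3][CH2:4]1`.

I read the connectivity off the structures. N8 carries the chlorophenyl group and is one end of the chain of three nitrogens. N5 is the middle nitrogen and holds the formal positive charge. N3 is the other end and holds the formal negative charge. On the alkene, C7 bears the two methyl groups and C4 is the methylene end. So the aryl-bearing nitrogen joins the carbon with two methyl groups, and the terminal nitrogen joins the methylene carbon.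

What else has to give? C7-C4 drops to a single bond. N8-N5 drops to a single bond too. The product is a ring of five atoms as drawn, with N5 and N3 still joined by a double bond. At the transition state the reacting atoms N8, N5, N3, C4 and C7 form a ring of five atoms.

Now my questions. Where on the path does the transition state lie? How long are the two new bonds there? How high is the barrier? And where do the two new bonds stand once the top is passed?

I need conventions before any number. For the energies, the level is B3LYP-D3(BJ)/def2-SVP in the gas phase and the energies are given in electronic energy, unless something else is named; a barrier is counted from the complex of the two partners. For the bonds, by bond order is meant the Wiberg bond order in the IAO basis, by charge the IAO charge.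

I walk from the reactant end. The thing to look at is the top of the profile, and there I want both nitrogen-carbon distances side by side. As for its place, the transition state comes at 40% of the stretch of the path in which the bonds change. In the computed path, 40% into the stretch of the path in which the bonds change, the electronic energy at B3LYP-D3(BJ)/def2-SVP in the gas phase stands at 19.9 kcal/mol above the complex of the two partners; N8-C7 is 2.27 Å long (bond order 0.26), N3-C4 is 2.06 Å long (0.41).

That gives me the height. The calculation has a barrier in electronic energy above the complex of the two partners at B3LYP-D3(BJ)/def2-SVP in the gas phase that comes to 19.9 kcal/mol. A second energy on the same geometry yields a barrier in electronic energy above the complex of the two partners at ωB97M-V/def2-TZVP//B3LYP-D3(BJ)/def2-SVP in the gas phase that comes to 25.3 kcal/mol.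

How does the position of that top read in terms of bond change? Here judged by how far the bond changes have come, the transition state is early. Is there any stop on the way? For the profile as a whole, the path has a single stage.

I move on toward the product side. What I watch next is again the pair N8-C7 and N3-C4, their lengths and bond orders, and the energy against the complex. On that side, 75% into the stretch of the path in which the bonds change, the electronic energy at B3LYP-D3(BJ)/def2-SVP in the gas phase stands at 5.5 kcal/mol above the complex of the two partners; N8-C7 is 1.95 Å long (bond order 0.62), N3-C4 is 1.61 Å long (0.88).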